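The ring of atoms in which the bonds change belongs to the step `C=[CH:2][O:3][C:4](=O)[N:7](C)O>>C=[CH:2][N:7](C)O.O=[C:4]=[O:3]`: at the saddle point it holds four atoms, C2, O3, C4 and N7. A carbon-nitrogen bond forms, a carbon-nitrogen bond breaks, a carbon-oxygen bond breaks and a carbon-oxygen single bond becomes a double bond: this step and the other members of its class, steps that start from one molecule, taken from two public data sets and computed anew, share this pattern of bonds. Membership goes by the changing bonds and by which of them share an atom, not by what else the molecule bears; the largest member has 10 non-hydrogen atoms.

The reactant `C=[CH:2][O:3][C:4](=O)[N:7](C)O` is one carbamate molecule. Its carbonyl carbon, C4, has three neighbours: a doubly bonded oxygen, O3 and N7. O3 joins C4 to C2, which carries one hydrogen and is the inner carbon of a vinyl group, with a methylene end beyond it. N7 carries a methyl group and a hydroxyl group, and its third neighbour is C4. Among these atoms, N7-C2 forms as a new bond, C2-O3 breaks, N7-C4 breaks, and C4-O3 rises to a double bond. Two molecules stand on the product side. In `C=[CH:2][N:7](C)O`, C2 bears N7 where it bore O3, and N7 bears C2 where it bore C4. In `O=[C:4]=[O:3]`, carbon dioxide, C4 bears O3 and the oxygen of the carbonyl group, each by a double bond, and O3 bears C4 alone.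

In this class one molecule passes through the saddle point; its barriers here are measured from the minimum at the reactant end of the path, at B3LYP-D3(BJ)/def2-SVP, gas phase, on that level's own geometries and harmonic frequencies. The energy that vibrations keep at absolute zero, the zero-point energy, differs between starting point and saddle point: that difference is added to the electronic barrier. The electronic barrier of this step, 43.1 kcal/mol, becomes 41.8 kcal/mol with zero-point energy: the correction amounts to -1.3 kcal/mol. 123 steps counted for the class: a median correction of -1.9 kcal/mol, four in five between -2.9 kcal/mol and -1.2 kcal/mol; this step's correction lies inside that range. A margin of 1.0 kcal/mol around the electronic barrier less 1.9 kcal/mol took in at least four in five of these steps: keep it for a further step. Here: 43.1 kcal/mol less 1.9 kcal/mol leaves 41.2 kcal/mol, against 41.8 kcal/mol computed: 0.6 kcal/mol apart, inside the margin.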